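Which bonds have to be made and broken in `O=[C:8]1[CH2:1][C@:3](c2ccco2)(C(F)(F)F)[O:7]1>>O=[C:8]=[O:7].FC(F)(F)[C:3](c1ccco1)=[CH2:1]`?

As drawn, from left to right, this step is a loss of carbon dioxide from a beta-lactone ([2+2] cycloreversion to an alkene).

Two bonds break: C1-C8 and C3-O7. C1-C3 rises to a double bond, and O7-C8 rises to a double bond. No two atoms that stand apart in the reactant become bonded.

What is the reactant? It is a four-membered ring of C1, C3, O7 and C8. C8 is the carbonyl carbon of the lactone, with a doubly bonded oxygen outside the ring. C1 is a methylene carbon, and O7 links C8 to C3.

What sits at C3? C3 is a stereocentre with four different partners: C1, O7, a trifluoromethyl group and a furan ring, attached through the carbon next to the furan oxygen.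

What comes out? One product is carbon dioxide, with C8 between O7 and the former carbonyl oxygen. The other is an alkene with C1 as its methylene end and C3 as its substituted carbon, now with three partners and no stereocentre.

The structures are the gas-phase ones throughout, and a solvent model is laid on them in single-point calculations; as its zero a barrier has the reactant at its lowest located minimum; the level is B3LYP-D3(BJ)/def2-SVP throughout, and the kind of energy is electronic. This step's barrier is 29.5 kcal/mol in the gas phase and 22.5 kcal/mol in a conductor-like polarizable continuum model of acetonitrile: a change of -7.0 kcal/mol. In the class as counted, 172 steps, the shifts centre on a median of -4.1 kcal/mol, with eight of ten inside -6.8 kcal/mol to -0.6 kcal/mol; this step, itself counted, lies below that span. If a further step of this class is in question, its barrier in the gas phase less 4.1 kcal/mol stands for the one in the conductor-like model of acetonitrile; the margin that goes with the estimate is 3.5 kcal/mol (so far does the span reach from its median); what the margin covers is the shift's spread among the counted steps, not a model's error; at 3.5 kcal/mol the margin is over half of the median's 4.1 kcal/mol: the rule says which way the barrier shifts rather than how far. This step's barrier by the rule is 29.5 kcal/mol less 4.1 kcal/mol, which is 25.4 kcal/mol; the calculation in the conductor-like model of acetonitrile gives 22.5 kcal/mol, a distance of 2.9 kcal/mol, inside the margin; with nothing taken off the gap would be 7.0 kcal/mol; the margin goes by the span's longer side, so a step past the end that lies nearer the median may still be inside it. On the same geometries the more reliable ωB97M-V/def2-TZVP gives this step a gas-phase barrier of 39.0 kcal/mol.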